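Start from the drawings. The first molecule, `c1ccc([C:5]#[N+:9][S-:1])cc1`, has a phenyl ring on C5; C5 is bonded to N9, and N9 to the terminal S1. The second, `C[C:3]#[C:2]C1OCCO1`, has a triple bond between C3 and C2, with a methyl group on C3 and the acetal group on C2. That group is a five-membered ring holding two oxygens.

What has to be settled is which end meets which. Path 2 is drawn as `c1ccc([C:5]#[N+:9][S-:1])cc1.C[C:3]#[C:2]C1OCCO1>>C[c:3]1[s:1][n:9][c:5](-c2ccccc2)[c:2]1C1OCCO1`: C5-C2 forms and S1-C3 forms, giving `Cc1snc(-c2ccccc2)c1C1OCCO1`. Path 1 is drawn as `c1ccc([C:5]#[N+:9][S-:1])cc1.C[C:3]#[C:2]C1OCCO1>>C[c:3]1[c:5](-c2ccccc2)[n:9][s:1][c:2]1C1OCCO1`: C5-C3 forms and S1-C2 forms, giving `Cc1c(-c2ccccc2)nsc1C1OCCO1`. Both products hold a five-membered ring with sulfur and nitrogen bonded to each other. In the product of path 2 the acetal group stands next to the phenyl-bearing carbon; in that of path 1 the methyl group stands there.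

What might the drawings alone suggest? The forecaster reasoned that the acetal group was larger than the methyl group. It thought that placing the acetal beside the phenyl-bearing C5 would cost more in the transition state, and that the sulfur end would take the acetal with little penalty. The forecaster judged that the oxygens of the acetal would polarise the alkyne towards a nucleophilic C3 and an electrophilic C2, a premise that is probably mistaken, as their pull should make C3 the more electrophilic carbon. From that premise it reasoned that the electrophilic C5 should pair with C3 and the nucleophilic S1 with C2. The forecaster expected that path 1 would have the lower barrier.

Here the level is ωB97M-V/def2-TZVP//B3LYP-D3(BJ)/def2-SVP in the gas phase, energies are told in electronic energy and a barrier is measured from the separated molecules, save where something else is named. On the barriers themselves, the blind forecast that path 1 would have the lower barrier does not hold: the barrier in electronic energy above the separated molecules at ωB97M-V/def2-TZVP//B3LYP-D3(BJ)/def2-SVP in the gas phase on path 1, 11.5 kcal/mol, and that on path 2, 11.0 kcal/mol, are about the same.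

How wide is that gap, exactly? The barrier in electronic energy above the separated molecules at ωB97M-V/def2-TZVP//B3LYP-D3(BJ)/def2-SVP in the gas phase of path 2 and that of path 1 lie 0.5 kcal/mol apart, which counts as about the same. What may be said of the two paths at this spacing? Path 2 and path 1 lie too close to name a winner.

And the overall energy change on each branch? Path 2 comes to a reaction energy of -86.8 kcal/mol in electronic energy between the separate, relaxed molecules of the two sides at ωB97M-V/def2-TZVP//B3LYP-D3(BJ)/def2-SVP in the gas phase on path 2. Path 1 comes to a reaction energy of -85.8 kcal/mol in electronic energy between the separate, relaxed molecules of the two sides at ωB97M-V/def2-TZVP//B3LYP-D3(BJ)/def2-SVP in the gas phase on path 1.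

Energies leave open what the two transition states look like, so the structures have to be asked next. Charges are IAO charges and bond orders are Wiberg bond orders in the IAO basis, at B3LYP-D3(BJ)/def2-SVP. How far along the path do they stand? The transition state is early in both paths. Are the two new bonds of each path in balance? At the transition state of path 1, S1-C2 and C5-C3 are about equally far along, and at the transition state of path 2, S1-C3 and C5-C2 are about equally far along. Does a single number separate the two? The synchronicity at the transition state of path 1, 0.89, is smaller than that at the transition state of path 2, 0.98.

What do the paths share at this point? The two paths are about the same in the mean share of their change in bond order that the two forming bonds have made and the charge on C5, all at the transition state.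

The charges on the remaining atoms still need a look, beginning with sulfur. The charge on S1 at the transition state of path 2, 0.02 e, is more negative than that at the transition state of path 1, 0.06 e. Where does the charge stand on the alkyne carbons? They carry a charge of -0.07 e on C3 at the transition state of path 1 and a charge of -0.12 e on C2. Across the fork, the same two carbons carry a charge of -0.16 e on C2 at the transition state of path 2 and a charge of -0.01 e on C3.

One last question: what does the method behind the geometries say on its own? The barrier in electronic energy above the separated molecules at B3LYP-D3(BJ)/def2-SVP in the gas phase on path 2, 6.5 kcal/mol, is lower than that on path 1, 7.6 kcal/mol.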